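`FC(F)(F)c1ccc(/[CH:8]=[S+:7]/[O-:6])cc1.C[C:3]#[C:9]Br>>C[C:3]1=[C:9](Br)[C@@H:8](c2ccc(C(F)(F)F)cc2)[S:7][O:6]1`

`CC(C)/[CH:8]=[S+:7]/[O-:6].C[C:3]#[C:9]Br>>CC(C)[C@@H:8]1[S:7][O:6][C:3](C)=[C:9]1Br`

The two reactions drawn here belong to one class: read from left to right, each is a 1,3-dipolar cycloaddition of a sulfine (a thiocarbonyl oxide) to an alkyne.

Same in both: the alkyne partner, `C[C:3]#[C:9]Br`, with a methyl group on C3, a bromine on C9, and a triple bond between those two carbons. Same too: the sulfine core. C8 is double-bonded to S7, S7 is single-bonded to O6, S7 has a formal plus charge and O6 a formal minus charge. C8 also has one hydrogen and one substituent.

Two new bonds form in each reaction: C8-C9 and O6-C3. Note the pairing: C8 joins the alkyne carbon with the bromine, and O6 joins the carbon with the methyl group. C8-S7 drops to a single bond, and C9-C3 drops to a double bond. No bond is drawn as breaking.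

The one change is the group on C8. In the 4-(trifluoromethyl)phenyl member, that group is a benzene ring attached through one ring carbon, with a trifluoromethyl group para to that attachment point. In the isopropyl member, it is a branched three-carbon group attached through its central carbon. Either way, the group sits directly on C8, an atom of the new C8-C9 bond.

Each product is a neutral five-membered ring, running O6, C3, C9, C8, S7 and back to O6. C3 and C9 share the ring double bond and keep the methyl group and the bromine. C8 keeps its hydrogen and the varied group.

A barrier means, for both members, the height above the separated molecules; both kinds of energy are asked on one set of geometries, optimised at B3LYP-D3(BJ)/def2-SVP, with the harmonic frequencies from there; the numbers compared are barriers at B3LYP-D3(BJ)/def2-SVP in the gas phase; which barrier is the lower is said only for gaps over 1.0 kcal/mol; a free energy here means 298.15 K and an ideal gas at 1 atm for every molecule; the free energy, unlike the electronic energy, counts that two separate molecules give up free motion to reach one saddle point.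

The 4-(trifluoromethyl)phenyl member comes to a barrier of 8.4 kcal/mol in electronic energy, the isopropyl member to one of 9.5 kcal/mol: the two lie 1.1 kcal/mol apart, and the 4-(trifluoromethyl)phenyl member has the lower barrier.

For the 4-(trifluoromethyl)phenyl member the barrier in free energy is 22.2 kcal/mol, for the isopropyl member it is 22.3 kcal/mol: 0.1 kcal/mol apart, and so too close to call.

Between electronic energy and free energy the two barriers move by +13.8 kcal/mol (the 4-(trifluoromethyl)phenyl member) and +12.8 kcal/mol (the isopropyl member); the gap between the two, counted as the isopropyl member's barrier less the 4-(trifluoromethyl)phenyl member's, changes from +1.1 kcal/mol to +0.1 kcal/mol, by 1.0 kcal/mol.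

Taking the counted pairs of the class together, 562 pairs of 457 reactions, the median size of a barrier's move is 13.5 kcal/mol, that of a gap's move 0.4 kcal/mol; 0.7 kcal/mol or less holds for eight of ten gaps; of the 276 pairs whose gap is called in electronic energy, the order is kept in free energy by 221, turned round by none and too close to call for 55; the count holds this pair too.

If a further pair of this class is in question, the gap in electronic energy carries over to free energy as it is, within 0.7 kcal/mol in eight cases of ten; a barrier by itself moves by 13.5 kcal/mol in the median, at least twice as far as a gap (0.4 kcal/mol); these numbers leave aside how near the harmonic treatment comes to the truth.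

This pair's gap moves by 1.0 kcal/mol, beyond the 0.7 kcal/mol that eight of ten keep; and the order that is called in electronic energy cannot be called in free energy.

How often such an estimate holds was counted on some computed cases of the class; for further cases it may hold less often.

The def2-SVP basis is too small for the bonds of oxidised sulfur. With the geometries unchanged, a better level, ωB97M-V/def2-TZVP, gives electronic barriers of 17.9 kcal/mol for the 4-(trifluoromethyl)phenyl member and 20.1 kcal/mol for the isopropyl member. In free energy, by the same corrections as above, they become 31.7 kcal/mol for the 4-(trifluoromethyl)phenyl member and 32.9 kcal/mol for the isopropyl member, so there the 4-(trifluoromethyl)phenyl member has the lower barrier.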